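`C/[C:9](CC#N)=[S+:6]\[O-:7].FC(F)(F)[C:4]#[C:2]C(F)(F)F`

What does exchanging the cyanomethyl group on C9 of `C/[C:9](CC#N)=[S+:6]\[O-:7]` for the ethyl group of `CC/C(C)=[S+]/[O-]` do to the barrier of addition to `FC(F)(F)[C:4]#[C:2]C(F)(F)F`?

Start from the drawn structures. In the cyanomethyl member C9 carries a methyl group and a cyanomethyl group and is double-bonded to S6, which bears O7. In the ethyl member C9 carries a methyl group and an ethyl group. The alkyne has the triple bond C4-C2, and each of these two carbons bears a trifluoromethyl group. C9-C4 forms and O7-C2 forms, and the product ring of five atoms holds C9, S6, O7, C2 and C4. The one change sits on C9, an atom that takes up a new bond, and the cyano group stands one methylene away from that atom.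

The forecaster reasoned that the two trifluoromethyl groups would make the alkyne very electron-poor and that the filled orbital of the dipole would meet the empty orbital of the alkyne. Electron density fed into the dipole should then ease the addition, and density drained from it should hinder the addition. The forecaster expected the two alkyl groups of the ethyl member to push density toward the dipole. It reasoned that the cyano group would pull density through the methylene and would leave C9 and O7 less nucleophilic. That pull should be attenuated by the intervening methylene. The forecaster concluded that the ethyl member would have the lower barrier, and it guessed a value for the gap.

The level is ωB97M-V/def2-TZVP//B3LYP-D3(BJ)/def2-SVP in the gas phase and the energies are given in electronic energy, unless something else is named; a barrier is counted from the separated molecules. On the direction of the effect, the blind forecast that the ethyl member would have the lower barrier holds: the barrier in electronic energy above the separated molecules at ωB97M-V/def2-TZVP//B3LYP-D3(BJ)/def2-SVP in the gas phase for the cyanomethyl member, 16.9 kcal/mol, is higher than that for the ethyl member, 14.4 kcal/mol. The blind forecast of 1.5 kcal/mol for the gap by which the ethyl member would lie below the other, both barriers taken in electronic energy above the separated molecules at ωB97M-V/def2-TZVP//B3LYP-D3(BJ)/def2-SVP in the gas phase, came out 1.0 kcal/mol too small, which counts as a hit. For the exchange of cyanomethyl by ethyl on C9, the barrier in electronic energy above the separated molecules at ωB97M-V/def2-TZVP//B3LYP-D3(BJ)/def2-SVP in the gas phase of the ethyl member lies 2.5 kcal/mol below that of the cyanomethyl member.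

Now the transition states, one forming bond at a time. Charges are IAO charges and bond orders are Wiberg bond orders in the IAO basis, at B3LYP-D3(BJ)/def2-SVP. At the carbon that carries the change, C9-C4 at the transition state of the ethyl member, 2.45 Å, is longer than that bond at the transition state of the cyanomethyl member, 2.40 Å. Moving round the ring to O7-C2 and then to the charges on the reacting atoms, the two members are about the same in the O7-C2 distance, the charge on C9, the charge on O7, the charge on C4 and the charge on C2, all at the transition state. As to the position on the path, the transition state is early in both members.

At the product end of the step, the reaction energy in electronic energy between the separate, relaxed molecules of the two sides at ωB97M-V/def2-TZVP//B3LYP-D3(BJ)/def2-SVP in the gas phase for the cyanomethyl member, -55.6 kcal/mol, and that for the ethyl member, -55.9 kcal/mol, are about the same. For comparison, the barrier in electronic energy above the separated molecules at B3LYP-D3(BJ)/def2-SVP in the gas phase for the ethyl member, 3.9 kcal/mol, is lower than that for the cyanomethyl member, 6.8 kcal/mol.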